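`Clc1cccc([S@@:3]([S:6][CH3:4])=[O:9])c1`

Start with the groups you can read off the drawing: S3 carries an aryl ring with a chlorine meta to it and a doubly bonded oxygen, O9, while S6 carries a methyl group, C4 with its three hydrogens, one of them named H4: `Clc1cccc([S@@:3]([S:6][CH3:4])=[O:9])c1>>[CH2:4]=[S:6].Clc1cccc([S:3][OH:9])c1`. The step drawn here, read from left to right, is a syn elimination of a thiosulfinate over five centres, giving a thiocarbonyl compound and a sulfenic acid. What else do you see at S3? It is a stereocentre as drawn, and S6 joins it to the methyl carbon. Now, which bonds change, and between which atoms? The C4-H4 bond breaks, and H4 goes over to O9, where the H4-O9 bond forms. The S6-S3 bond breaks as well. What does that leave at C4 and S6? The C4-S6 bond rises to a double bond, and you have `[CH2:4]=[S:6]`, with two hydrogens on C4 and no other partner on S6. And at S3? It now holds only its aryl ring and O9, singly bonded, and O9 bears the former H4: that is the sulfenic acid `[OH:9][S:3]c1cccc(Cl)c1`, and the stereocentre at S3 is gone. On geometries from B3LYP-D3(BJ)/def2-SVP throughout: electronic energies in the gas phase, with barriers from the reactant at its lowest located minimum. 27.7 kcal/mol at M06-2X/def2-TZVP, 29.8 kcal/mol at ωB97M-V/def2-TZVP: this step's barrier moves by +2.1 kcal/mol between the two. For that change the class's median is +2.1 kcal/mol over 96 steps computed alike; eight of ten lie between +1.8 kcal/mol and +2.2 kcal/mol; this step lies inside that span. For a next step computed alike, put the ωB97M-V/def2-TZVP barrier at the M06-2X/def2-TZVP barrier plus the class's median, allowance 0.3 kcal/mol: the sum lay that near in eight of ten or more of the steps counted. Left as they are, this step's two barriers are 2.1 kcal/mol apart; after the median is added the sum, 29.8 kcal/mol, stands 0.0 kcal/mol away, within the allowance. The 96 steps counted include this step.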